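`C[CH:7]=[O:4].[H]/N=[CH:5]/[CH3:8]`

Six atoms make up the ring in which everything happens here: C7, O4, H8, C8, C5 and H5. Before trusting any story about that ring, it pays to ask what the drawn structures alone commit us to. The whole change is `C[CH:7]=[O:4].[H]/N=[CH:5]/[CH3:8]>>C[CH2:7][OH:4].N=[C:5]=[CH2:8]`. One partner is the aldehyde `C[CH:7]=[O:4]`, in which C7 and O4 share a double bond. The other is the imine `[H]/N=[CH:5]/[CH3:8]`, in which C5 carries H5 and the neighbouring methyl carbon C8 carries H8. The products are the alcohol `C[CH2:7][OH:4]` and `N=[C:5]=[CH2:8]`.

So two hydrogens change hands. C7-H5 forms and O4-H8 forms. H5-C5 breaks and C8-H8 breaks. C7-O4 drops to a single bond, and C8-C5 rises to a double bond.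

That is all the drawings say. What remains open? Where do the atoms of the ring stand at the reactant end of the path, and what is the energy there? How high is the barrier? Where on the path does the transition state lie? Do the two hydrogens cross in one event, or does an intermediate separate them? And at the transition state, which transfer has come further?

Two conventions have to be fixed before any number means anything. For the bonds, charges are IAO charges and bond orders are Wiberg bond orders in the IAO basis. For the energies, what follows is electronic energy at B3LYP-D3(BJ)/def2-SVP in the gas phase wherever nothing else is named, with each barrier counted from the complex of the two partners.

Now to the reactant end, with an eye on the two hydrogens and on the four atoms between which they sit. The calculation finds that 1% into the stretch of the path in which the bonds change, the electronic energy at B3LYP-D3(BJ)/def2-SVP in the gas phase stands at 20.6 kcal/mol above the complex of the two partners; C7-H5 is 1.76 Å long (bond order 0.07), O4-H8 is 1.82 Å long (0.04), H5-C5 is 1.10 Å long (0.87), C8-H8 is 1.09 Å long (0.91).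

What has to be known next is the shape of the path, and here the path runs in one stage. As for the place of its top, the transition state comes at 54% of the stretch of the path in which the bonds change. A position on the path is one measure; the state of the bonds is another, and judged by how far the bond changes have come, the transition state is central.

Which hydrogen is further across at that top? For the two new bonds, at the transition state, O4-H8 is less advanced than C7-H5. For the two bonds being given up, at the transition state, C8-H8 is less advanced than H5-C5. Then H8 by itself, caught between C8 and O4: at the transition state, C8-H8 and O4-H8 are about equally far along.

How high is the top? The calculation gives a barrier of 55.2 kcal/mol in electronic energy above the complex of the two partners at B3LYP-D3(BJ)/def2-SVP in the gas phase. Does that figure depend on the method? On the same geometries the calculation gives a barrier of 62.3 kcal/mol in electronic energy above the complex of the two partners at ωB97M-V/def2-TZVP//B3LYP-D3(BJ)/def2-SVP in the gas phase.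

What is left is the product end, where the same four distances deserve a second look, with the energy beside them. There, 98% into the stretch of the path in which the bonds change, the electronic energy at B3LYP-D3(BJ)/def2-SVP in the gas phase stands at 32.6 kcal/mol above the complex of the two partners; C7-H5 is 1.11 Å long (bond order 0.91), O4-H8 is 0.99 Å long (0.77), H5-C5 is 1.97 Å long (0.04), C8-H8 is 1.75 Å long (0.10).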